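Start with the drawing, `O[CH2:5][CH2:1][NH:6][CH:9]=[CH2:4]>>O[CH2:5][CH2:4]/[CH:9]=[NH+:6]\[CH2-:1]`: N6 carries one hydrogen, a vinyl group and a hydroxyethyl chain. A carbon-carbon bond forms, a carbon-carbon bond breaks, a carbon-nitrogen single bond becomes a double bond and a carbon-carbon double bond becomes a single bond: this step and the other members of its class, steps that start from one molecule, taken from a public data set and computed anew, share this pattern of bonds. In the steps of one class the same bonds change and the same ones share an atom; the members have at most 9 non-hydrogen atoms.

The reactant is an open-chain secondary amine, uncharged and without a ring. C9 and C4 make up the vinyl group: C9 is the inner carbon, bonded to N6 and bearing one hydrogen, and C4 is the terminal methylene. C1 and C5 make up the chain: C1 is the methylene on N6, and C5 is the methylene that bears the hydroxyl group. In the step, C5-C1 breaks and C5-C4 forms. C9-C4 drops to a single bond. New in the product is a chain of three carbons, running from C9 through C4 to C5 and ending in the hydroxyl group. N6 now bears a positive formal charge and a double bond to C9. C1 is a methylene carbon with a negative formal charge, bound to N6 alone. The two formal charges sit on neighbouring atoms, and the product as drawn is neutral overall.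

The two barriers told here count from the minimum at the reactant end of the path; in this class one molecule passes through the saddle point; all at B3LYP-D3(BJ)/def2-SVP in the gas phase, the geometries and harmonic frequencies too. The zero-point energy is the vibrational energy left at absolute zero; the saddle point's share less the starting point's is added to the electronic barrier. This step has an electronic barrier of 75.2 kcal/mol; with zero-point energy it stands at 72.5 kcal/mol: a correction of -2.7 kcal/mol. Among 36 steps of this class the correction runs from -3.6 kcal/mol to -1.4 kcal/mol in four cases of five, with -2.8 kcal/mol as its median; the step told here lies inside that range. For a further step of the class: its electronic barrier less 2.8 kcal/mol, margin 1.4 kcal/mol: enough in at least four of five counted steps. Here: 75.2 kcal/mol less 2.8 kcal/mol leaves 72.4 kcal/mol, against 72.5 kcal/mol computed: 0.1 kcal/mol apart, inside the margin.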